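The forecaster pictured an alcohol and a ketone meeting with no metal or base to relay anything. I write down exactly what is drawn: `Fc1cc(F)cc([CH2:8][OH:3])c1.C1C[C:5](=[O:6])C1>>Fc1cc(F)cc([CH:8]=[O:3])c1.C1C[CH:5]([OH:6])C1`. The step drawn here, read from left to right, is an uncatalysed transfer of two hydrogens from an alcohol to a carbonyl group. Partner A is `[OH:3][CH2:8]c1cc(F)cc(F)c1`, which bears H3, H8, O3 and C8, and partner B is `[O:6]=[C:5]1CCC1`, which bears C5 and O6.

I read the drawing atom by atom. Partner A has a benzene ring with two fluorines on it. C8 hangs off that ring. C8 bears O3, H8 and one further hydrogen, and O3 bears H3. Partner B is a four-membered ring of carbons. C5 sits in that ring, with O6 on it by a double bond. On the right side, C5 carries the former H8 and O6, and the former H3 sits on O6. So H8-C8 breaks and H8-C5 forms. O3-H3 breaks and H3-O6 forms. C8-O3 rises to a double bond. C5-O6 drops to a single bond. Two bonds form and two break. I commit to that much.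

Now the forecaster's reasoning, one link at a time. The forecaster reasoned that H8 would have to travel between two carbons that could not approach closely. It thought this travel would weigh on the barrier. The forecaster judged that the two fluorines would make C8 a poorer source of hydride. It expected the new aldehyde to gain from conjugation with the ring. The forecaster thought that C5 would be eager to become tetrahedral. It reasoned that this should ease the barrier. The forecaster concluded that these pushes should balance out at one figure for the barrier.

The moving proton came next in that reasoning. The forecaster reasoned that the two oxygens should be similar in basicity. It expected H3 almost midway between them, slightly nearer O3 than O6. The forecaster assumed that the two sides would lie close in energy. It pictured a cyclic arrangement of symmetric character. It concluded that the transition state should lie centrally along the path.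

Now the calculation, one question at a time. How high is the climb? Here the level is ωB97M-V/def2-TZVP//B3LYP-D3(BJ)/def2-SVP in the gas phase, energies are told in electronic energy and a barrier is measured from the separated molecules, save where something else is named. The calculation arrives at a barrier that comes to 28.8 kcal/mol above the separated molecules, in electronic energy at ωB97M-V/def2-TZVP//B3LYP-D3(BJ)/def2-SVP in the gas phase. The blind forecast of 36.0 kcal/mol for the barrier in electronic energy above the separated molecules at ωB97M-V/def2-TZVP//B3LYP-D3(BJ)/def2-SVP in the gas phase proved 7.2 kcal/mol too high.

What separates the two sides? The step carries a 3.0 kcal/mol reaction energy between the separate, relaxed molecules of the two sides, in electronic energy at ωB97M-V/def2-TZVP//B3LYP-D3(BJ)/def2-SVP in the gas phase.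

Next I look at the transition state itself. The structure has a single imaginary frequency of 1455i cm-1. I take the motion of each hydrogen in turn. O3-H3 makes up 32% of the stretching of the four forming and breaking bonds in the imaginary mode, and H3-O6 makes up 32% of the stretching of the four forming and breaking bonds in the imaginary mode. H8-C8 makes up 18% of the stretching of the four forming and breaking bonds in the imaginary mode, and H8-C5 makes up 18% of the stretching of the four forming and breaking bonds in the imaginary mode.

Now the lengths, starting with H3. I begin from an O3-H3 distance of 0.97 Å at the reactant end of the path. Next I find an O3-H3 distance of 1.19 Å at the transition state. The forecast of 1.18 Å for O3-H3 proved 0.01 Å too short, which counts as a hit. On the other side of H3 stands an H3-O6 distance of 1.20 Å. The forecast of 1.22 Å for H3-O6 proved 0.02 Å too long, which counts as a hit. I close this hydrogen with an H3-O6 distance of 0.97 Å at the product end of the path.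

Then H8, the hydrogen between the two carbons. I begin from an H8-C8 distance of 1.11 Å at the reactant end of the path. The structure in the middle has an H8-C8 distance of 1.35 Å at the transition state and an H8-C5 distance of 1.33 Å. I close this hydrogen with an H8-C5 distance of 1.11 Å at the product end of the path.

Lengths are settled, so I turn to bond orders and charges. Bond orders are Wiberg bond orders in the IAO basis and charges are IAO charges, at B3LYP-D3(BJ)/def2-SVP. The two hydrogens come up again. H3 carries 0.34 e on H3 at the reactant end of the path, set against 0.33 e on H3 at the transition state. H8 carries 0.11 e on H8 at the reactant end of the path, set against 0.09 e on H8 at the transition state. Now the flow between the molecules: partner A has given up 0.18 e of charge at the transition state, and partner B has taken up 0.18 e of charge at the transition state.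

Bond orders next. The bond order of H8-C5 at the transition state, 0.46, and that of H3-O6, 0.43, are about the same. The bond order of H8-C8 at the transition state, 0.46, and that of O3-H3, 0.44, are about the same. The two bonds between heavy atoms stand at C8-O3 with a bond order of 1.30 at the transition state and C5-O6 with a bond order of 1.32. I want one measure for the four bonds that form and break. The four forming and breaking bonds have made 50% of their change in bond order on average. At the transition state, H8-C5, H3-O6, H8-C8 and O3-H3 are about equally far along. Along the path the bonds change in one stage.

One question remains, the place of the transition state on the path. The blind forecast that the transition state would be central holds: the saddle point is central.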